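What is the barrier of the step `C1C[N:6](CCC1)Cc1c(-c2ccc(cc2)OC)n2c(scc2C(=O)O)n1.[CH2:4](C=C)[Br:1]>>c1(C(=O)O)csc2nc(c(n12)-c1ccc(OC)cc1)C[N+:6]1(CCCCC1)[CH2:4]C=C.[Br-:1]`, and how long are N6-C4 and C4-Br1 at its transition state?

The forecaster reasoned that the neutral ring nitrogen N6 should attack C4 from the rear and expel bromide. What happens here is a halide displacement at carbon by a tertiary amine. As drawn, N6 sits in a saturated six-membered ring and bears a methylene link to the fused ring system, and C4 bears Br1 and a vinyl group. N6-C4 forms and C4-Br1 breaks.

The forecaster thought that nothing around the molecules would stabilise the developing charge. It expected a costly separation of charge, with substantial breaking of C4-Br1 and a fairly advanced N6-C4. The forecaster judged that the vinyl group should stabilise the trigonal carbon at C4 through overlap of its pi system. Bromide should also lower the barrier as a good leaving group. The forecaster assumed some penalty at N6 from its ring and from the heteroarylmethyl substituent with its neighbouring anisyl group. The large fused ring system should help to absorb the charge. The forecast barrier would then combine an electronic part with the free-energy cost of bringing two molecules together. The forecaster pictured C4-Br1 clearly stretched beyond its reactant length and N6-C4 somewhat longer than in the product but clearly bonding.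

A neural network potential named OrbMol v2 yielded structures and energies. The zero is the isolated molecules, in gas-phase free energy (low modes treated after Grimme, 298 K, 1 atm), unless said otherwise. As for the height of the step, the calculation arrives at a barrier that comes to 30.2 kcal/mol. The blind guess of 24.0 kcal/mol for the barrier turned out 6.2 kcal/mol too low. One starting conformer lies behind the barrier.

Next comes the structure of the saddle point. The charges and the Wiberg bond orders are from GFN2-xTB. The two changing bonds show a bond order of 0.30 for N6-C4 at the saddle and a bond order of 0.48 for C4-Br1. The three reacting atoms make an angle N6-C4-Br1 of 163° in the transition state. Between the two reactants, the substrate has given up charge at the transition state, and the allyl bromide has taken up charge at the saddle point.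

Two pictures describe the bond that breaks: C4-Br1 at 1.97 Å at the reactant end and C4-Br1 at 2.54 Å in the transition structure. The forecast of 2.50 Å for C4-Br1 was 0.04 Å too short. The bond that forms gives a second pair, N6-C4 at 1.51 Å at the end of the path and N6-C4 at 2.08 Å at the saddle. The guess of 2.10 Å for N6-C4 ended up 0.02 Å too long. The potential mimics ωB97M-V/def2-TZVPD.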